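Let us start with what is drawn. On one side we have propene, `C[CH:6]=[CH2:9]`: C6 is the inner alkene carbon and bears the methyl group, C9 is the methylene end. On the other side we have `N#C[CH:1](N)[NH2:7]`: C1 bears a cyano group, a free amino group, the hydrogen H1, and the nitrogen N7, which in turn bears H7. The products are `[H]/[N:7]=[C:1](/N)C#N` and propane, `C[CH2:6][CH3:9]`.

The bookkeeping is quickly written down. H1-C1 breaks and H7-N7 breaks. C6-H1 forms and C9-H7 forms. C1-N7 rises to a double bond, and C6-C9 drops to a single bond. If we go round the reacting atoms, C1, H1, C6, C9, H7, N7 and again C1, we count a ring of six atoms at the transition state.

What would one say with only these drawings on the board? The forecaster reasoned that the two hydrogens differ in character. It thought of H7 as the proton-like one, and it expected the stretching of H7-N7 toward C9 to open the event. The forecaster pictured positive character building up on C6 in that way. It reasoned that the two amino nitrogens make C1 a source of hydride, so H1 should come afterwards and land on C6. The forecaster concluded that the path would show two stages over one transition state. It guessed that H7-N7 would change before C9-H7. For the height, the forecaster argued that neither partner is activated (mistakenly for the nitrile, whose H1-C1 bond is α to both amino nitrogens and the cyano group), and it expected the cyclic arrangement to cost distortion in both molecules. The forecaster judged the energy change of the reaction to be close to even, so the transition state should be central.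

Now we walk along the computed path. Two conventions are needed beforehand: energies are given in electronic energy at B3LYP-D3(BJ)/def2-SVP in the gas phase, unless something else is named, and a barrier is counted from the complex of the two partners; and by bond order is meant the Wiberg bond order in the IAO basis.

We look at the four bonds to hydrogen near the reactant end of the stretch, where at 3% of the stretch of the path in which the bonds change the electronic energy at B3LYP-D3(BJ)/def2-SVP in the gas phase is 12.8 kcal/mol above the complex of the two partners, with C6-H1 at 1.80 Å (bond order 0.07), C9-H7 at 2.03 Å (0.04), H1-C1 at 1.12 Å (0.82), H7-N7 at 1.03 Å (0.88).

Next we ask how high the top is. There we find a barrier of 34.1 kcal/mol in electronic energy above the complex of the two partners at B3LYP-D3(BJ)/def2-SVP in the gas phase. On the same geometries the second method yields a barrier of 46.0 kcal/mol in electronic energy above the complex of the two partners at ωB97M-V/def2-TZVP//B3LYP-D3(BJ)/def2-SVP in the gas phase. As to the height, the blind forecast of 38.0 kcal/mol for the barrier in electronic energy above the complex of the two partners at B3LYP-D3(BJ)/def2-SVP in the gas phase came out 3.9 kcal/mol too high.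

Where on the stretch does that top sit? The transition state lies at 49% of the stretch of the path in which the bonds change. On its position, the blind forecast that the transition state would be central holds: judged by how far the bond changes have come, the transition state is central.

At this top we can ask how the two hydrogens compare. For the pair at H1 and the pair at H7, C6-H1 is further along than C9-H7 at the transition state, and at the transition state, H7-N7 is less advanced than H1-C1. So the guess that H7 would move first and H1 come afterwards does not hold.

Beyond the top we look at the same four bonds again, now on the product side: at 75% of the stretch of the path in which the bonds change the electronic energy at B3LYP-D3(BJ)/def2-SVP in the gas phase is 13.2 kcal/mol above the complex of the two partners, with C6-H1 at 1.10 Å (bond order 0.86), C9-H7 at 1.12 Å (0.81), H1-C1 at 1.77 Å (0.08), H7-N7 at 1.61 Å (0.14).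

Two questions remain on the board, the number of stages and the sequence at H7. The blind forecast that the path would run in two stages does not hold: along the path the bonds change in one stage. For the sequence of the two bonds at H7, the forecast that H7-N7 would change before C9-H7 along the path stays open: the calculation does not settle it.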